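`C[N:4]1[C:7](=[O:2])[C:9](=[O:3])[CH:6]=[C:1]1c1ccc(Br)cc1`

A methyl group sits on N4 and a para-bromophenyl group on C1 in the reactant of this step, and N4 and C1 are bonded to each other in its ring: `C[N:4]1[C:7](=[O:2])[C:9](=[O:3])[CH:6]=[C:1]1c1ccc(Br)cc1>>C/[N:4]=[C:1](\c1ccc(Br)cc1)[CH:6]=[C:9]=[O:3].[C-:7]#[O+:2]`.

As drawn, from left to right, this step is a loss of carbon monoxide from a pyrrole-2,3-dione to an imidoylketene.

What is the molecule on the left? It has one five-membered ring, made up of N4, C7, C9, C6 and C1. The ring holds two adjacent carbonyl groups: C7 carries O2 and C9 carries O3. N4, C7 and O2 make up an amide group, and C9 and O3 a ketone group. C6 carries a hydrogen, and the double bond of the ring is C6-C1.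

What stands on the right? There are two molecules. One is carbon monoxide, `[C-:7]#[O+:2]`, made of C7 and O2, with a formal negative charge on C7 and a formal positive charge on O2. The other is the imidoylketene `C/[N:4]=[C:1](\c1ccc(Br)cc1)[CH:6]=[C:9]=[O:3]`, an open chain with an imine group at N4 and C1 and a ketene group at C6, C9 and O3.

Which bonds are gone, and which are new? Two bonds break: N4-C7 and C7-C9, the two ring bonds at C7. No bond joins two atoms that were apart on the left.

What becomes of the bonds that remain? N4-C1 rises to a double bond. C6-C1 drops to a single bond. C9-C6 rises to a double bond. C7-O2, a double bond in the ring, is a triple bond in carbon monoxide.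

The class is one in which one molecule becomes two; everything here is at B3LYP-D3(BJ)/def2-SVP in the gas phase, the geometries and harmonic frequencies too; each reaction energy is the difference between the separate, relaxed molecules of the two sides: what the product side has, less what the reactant side has; 298.15 K, every species an ideal gas at 1 atm.

The correction of this step is -16.8 kcal/mol: its reaction energy is 41.9 kcal/mol in electronic energy and 25.1 kcal/mol in free energy.

-13.4 kcal/mol is the entropy term by itself: splitting one molecule into two trades vibration for translation and rotation; zero-point energy and thermal enthalpy make up the other -3.4 kcal/mol of the correction.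

Across all classes, over 8,144 computed steps in which one molecule becomes two (none larger than 24 non-hydrogen atoms), the median correction is -15.1 kcal/mol, four in five from -17.1 kcal/mol to -13.3 kcal/mol; a step of an unknown class can go by this: take 15.1 kcal/mol off its electronic reaction energy, give or take 2.0 kcal/mol. The margin is too narrow for some kinds of splitting, though, which take off about 18 kcal/mol.

Set apart as this class, 226 counted steps show a median correction of -16.5 kcal/mol, with -17.0 kcal/mol to -15.8 kcal/mol for four in five; the step told here stands inside that range.

The class's rule gives a further step's reaction energy in free energy as its electronic reaction energy less 16.5 kcal/mol, give or take 0.7 kcal/mol (how far that range reaches from its median); the margins told here describe the correction's spread, not the reaction energy's accuracy.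

Worked on this step, the rule by the count of molecules gives 26.8 kcal/mol; computed: 25.1 kcal/mol; 1.7 kcal/mol apart, inside the count's margin of 2.0 kcal/mol.

Worked with the class's median, 41.9 kcal/mol less 16.5 kcal/mol comes to 25.4 kcal/mol, 0.3 kcal/mol from the computed 25.1 kcal/mol, inside the class's margin of 0.7 kcal/mol; of the two the class's rule lands nearer. With the geometries unchanged, a better level, ωB97M-V/def2-TZVP, gives this step an electronic reaction energy of +30.8 kcal/mol.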